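`C[CH:7]1[CH2:3][C:4](C)(C)[C:2]1(O)O`

Read the groups off the drawing: two hydroxyl groups on C2, two methyl groups on its ring neighbour C4, and one methyl group on C7, the other neighbour of C2: `C[CH:7]1[CH2:3][C:4](C)(C)[C:2]1(O)O>>C[CH:7]=[C:2](O)O.C[C:4](C)=[CH2:3]`. In this step two carbon-carbon bonds break and two carbon-carbon single bonds become double bonds; the steps of its class, steps that start from one molecule, taken from two public data sets and computed anew, all share this pattern of bonds between the same elements. The class takes in which changing bonds share an atom and leaves out all else in a structure; in size the members go up to 10 non-hydrogen atoms.

What is the reactant? It is a cyclobutane, one ring of four carbons, running C2, C4, C3, C7 and back to C2. What stands on C3? Two hydrogens, and it is the one methylene of the ring. C7 bears one hydrogen beside its methyl group, while C2 and C4 bear no hydrogen at all. Every atom that reacts is a ring carbon, and each of them has two ring bonds. Which of those bonds are lost? Take the two that share no atom with each other: C2-C4 breaks and C7-C3 breaks. What becomes of the two that remain? C2-C7 rises to a double bond, and the ring is gone. One product is a propene with both hydroxyl groups on its end carbon C2, and with the methyl group and the hydrogen on C7. C4-C3 rises to a double bond in the other product, an alkene with C4 bearing the two methyl groups and C3 as its methylene end.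

B3LYP-D3(BJ)/def2-SVP for energies, geometries and harmonic frequencies alike, an ideal gas at 298.15 K and 1 atm; in this class one molecule passes through the saddle point, and barriers count from the minimum at the reactant end of the path. A Gibbs free energy of activation adds to the electronic barrier the changes in zero-point energy, thermal enthalpy and, times minus the temperature, entropy. In free energy the barrier of this step reads 79.2 kcal/mol, in electronic energy 85.4 kcal/mol: they differ by the correction, -6.2 kcal/mol. 63 of this class's steps give a median correction of -3.3 kcal/mol; their middle four fifths span -5.0 kcal/mol to -1.7 kcal/mol; the step told here lies under that range. The rule to carry over: electronic barrier less 3.3 kcal/mol gives the barrier in free energy, within 1.7 kcal/mol for at least four in five counted steps. Checked on this step itself: 82.1 kcal/mol from the rule, 79.2 kcal/mol from the calculation, a distance of 2.9 kcal/mol, outside the margin. B3LYP-D3(BJ)/def2-SVP puts this step's electronic barrier too low: on the same geometries ωB97M-V/def2-TZVP gives 93.5 kcal/mol.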